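Two bonds have to be made in `[CH:6]#[N+:3][NH-:9].COC(=O)[C:7](CO)=[CH2:4]>>COC(=O)[C@@:7]1(CO)[CH:6]=[N:3][NH:9][CH2:4]1`, C6-C7 and N9-C4, and as drawn none has to be broken outright. As drawn, from left to right, this step is a 1,3-dipolar cycloaddition of a nitrile imine to an alkene. One molecule, `[CH:6]#[N+:3][NH-:9]`, is a chain of three heavy atoms. C6 is its carbon end, which bears one hydrogen and is joined to N3 by a triple bond. N3 is the middle atom, with a formal positive charge and no hydrogen. N9 is the nitrogen end, joined to N3 by a single bond, and it bears one hydrogen and a formal negative charge. The partner, `COC(=O)[C:7](CO)=[CH2:4]`, is an alkene with two different ends. C4 is a methylene end with two hydrogens. C7 carries no hydrogen; it bears a methyl ester group, attached through the carbonyl carbon, and a hydroxymethyl group. Of the two pairings of ends, the product as drawn has C6 on C7, the carbon with both groups, and N9 on C4. In the same step, C7-C4 drops to a single bond and C6-N3 drops to a double bond. The ester group and the hydroxyl of the hydroxymethyl group take no part in the bond changes as drawn. The product, `COC(=O)[C@@:7]1(CO)[CH:6]=[N:3][NH:9][CH2:4]1`, holds a new five-membered ring of C7, C6, N3, N9 and C4, and its formal charges are gone. C7 is now a quaternary stereocentre, drawn as one configuration; C6 keeps its hydrogen, N9 keeps its hydrogen, and C4 is a ring methylene. On geometries from B3LYP-D3(BJ)/def2-SVP throughout: electronic energies in the gas phase, with barriers from the complex of the two partners. A complex of the two molecules lies 10.8 kcal/mol below them at B3LYP-D3(BJ)/def2-SVP, and the saddle point 0.2 kcal/mol below them: counted from the separated molecules the barrier would be negative, so the barriers here count from the complex. One caution: in a basis of this size each partner borrows the other's basis functions once the two are close, which lowers the complex and the transition state by a few kcal/mol against the separated molecules (basis-set superposition). The barrier of this step: 10.6 kcal/mol at B3LYP-D3(BJ)/def2-SVP; 10.2 kcal/mol at B3LYP-D3(BJ)/def2-TZVP; the move, -0.4 kcal/mol. The 285 steps of its class computed alike show +0.7 kcal/mol in the median for that change, eight of ten between +0.1 kcal/mol and +1.5 kcal/mol: this step lies under the lower end of that span. Add the class's median to a barrier at B3LYP-D3(BJ)/def2-SVP: in eight of ten or more of these steps the sum lay within 0.8 kcal/mol of the barrier at B3LYP-D3(BJ)/def2-TZVP; on a next step of the class allow for as much. On this step itself 10.6 kcal/mol with the median added gives 11.3 kcal/mol, 1.1 kcal/mol from the 10.2 kcal/mol at B3LYP-D3(BJ)/def2-TZVP: outside that allowance; without the median added the miss is 0.4 kcal/mol; this step is itself among the 285 steps counted.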